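`C[C@@:2]1(c2ccc(Br)cc2)[CH2:9][C:5](=O)[O:3]1>>C[C:2](c1ccc(Br)cc1)=[CH2:9].O=[C:5]=[O:3]`

`CCC[C@@:2]1(C)[CH2:9][C:5](=O)[O:3]1>>CCC[C:2](C)=[CH2:9].O=[C:5]=[O:3]`

Each of the two reactions drawn here, read from left to right, is a loss of carbon dioxide from a beta-lactone ([2+2] cycloreversion to an alkene).

One thing differs between the two structures: the group on C2. In the 4-bromophenyl member it is a benzene ring with bromine para to the point of attachment; in the propyl member it is a straight chain of three carbons. Each reactant is a four-membered lactone ring. Going round the ring: C2 is a quaternary carbon bearing a methyl group and the varied group, bonded to O3 and C9; C9 is a methylene; C5 is the carbonyl carbon, bonded to C9 and O3. In both members two ring bonds break, C9-C5 and C2-O3, and no bond forms between atoms that were apart. C9-C2 rises to a double bond, and O3-C5 rises to a double bond. The varied group sits directly on C2, an atom of the breaking C2-O3 bond and of the new alkene bond; it is attached to neither C9 nor C5. Note for later: two products each time. C5, O3 and the carbonyl oxygen end up as carbon dioxide. The other product is a terminal alkene, with C9 as its methylene end and C2 bearing the methyl group and the varied group.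

Which barrier is the lower is said only for gaps over 1.0 kcal/mol; each structure is optimised at B3LYP-D3(BJ)/def2-SVP, and the harmonic frequencies are computed on it at the same level; the level B3LYP-D3(BJ)/def2-SVP and the gas phase apply to every barrier here; both members' barriers are counted from the reactant at its lowest located minimum; a free energy here means 298.15 K and an ideal gas at 1 atm for every molecule.

The barriers in electronic energy are 30.7 kcal/mol for the 4-bromophenyl member and 33.5 kcal/mol for the propyl member; between the two lies a gap of 2.8 kcal/mol, the 4-bromophenyl member being the lower.

In free energy the calculation gives 28.0 kcal/mol for the 4-bromophenyl member and 30.0 kcal/mol for the propyl member, a gap of 2.0 kcal/mol with the 4-bromophenyl member as the lower.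

The change from electronic energy to free energy moves the 4-bromophenyl member's barrier by -2.7 kcal/mol and the propyl member's by -3.5 kcal/mol; taken as the propyl member's barrier less the 4-bromophenyl member's, the gap is +2.8 kcal/mol in electronic energy and +2.0 kcal/mol in free energy, a move of 0.8 kcal/mol.

Taking the counted pairs of the class together, 196 pairs of 106 reactions, a single barrier moves by a median of 3.1 kcal/mol, the gap of a pair by a median of 0.3 kcal/mol, signs left aside; eight of ten gaps stay within 0.7 kcal/mol; the order that is called in electronic energy, in 151 pairs, stands in free energy in 142, is turned round in none and is too close to call in 9; this pair is one of those counted.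

When a further pair of the class is taken up, the gap in electronic energy stands for the gap in free energy, give or take 0.7 kcal/mol in eight cases of ten; a single barrier is another matter: its median move, 3.1 kcal/mol, is at least twice the gap's, 0.3 kcal/mol; none of these numbers says how accurate the harmonic treatment is.

Worked on this pair: a move of 0.8 kcal/mol, beyond the allowance of 0.7 kcal/mol; the 4-bromophenyl member has the lower barrier in electronic energy and in free energy alike: the order holds.

How often such an estimate holds was counted on some computed cases of the class; for further cases it may hold less often.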